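How far is the barrier of this step corrected, and what margin should I keep on a further step of its class?

Let us take it from the ring of six reacting atoms at the saddle point, where all the bonds of this reaction change: `C=[C:5](/[CH:2]=[CH:8]\C)[CH2:7][NH2:1]>>[NH:1]=[CH2:7].C=[C:5]=[CH:2][CH2:8]C`.

The bonds that change in this step: a carbon-hydrogen bond forms, a carbon-carbon bond breaks, a hydrogen-nitrogen bond breaks, a carbon-carbon single bond becomes a double bond, a carbon-nitrogen single bond becomes a double bond and a carbon-carbon double bond becomes a single bond; the members of its class, steps that start from one molecule, drawn from two public data sets and recomputed here, share this pattern.

Of a structure only the changing bonds, and which of them have an atom in common, decide on membership; 10 non-hydrogen atoms is the largest member's size.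

The reactant is one open-chain molecule, a diene that carries a primary amine on a side arm. C5 bears a terminal methylene through a double bond, and it is singly bonded to C2 and to the methylene carbon C7. C7 links C5 to the nitrogen N1, and N1 bears two hydrogens, one of which is H1. C2 bears one hydrogen and is double-bonded to C8, and C8 bears one hydrogen and a methyl group.

The N1-H1 bond breaks and the C8-H1 bond forms. The C7-C5 bond breaks, and the skeleton parts in two. C7-N1 rises to a double bond, C5-C2 rises to a double bond, and C2-C8 drops to a single bond.

Two molecules result. One is a small imine, in which N1 bears one hydrogen and C7 two. The other is an allene with C5 as its central carbon, double-bonded to the terminal methylene and to C2, and its C8 bears the former H1 as part of an ethyl group on C2.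

One level throughout, B3LYP-D3(BJ)/def2-SVP, geometries and harmonic frequencies included; 298.15 K, an ideal gas at 1 atm; in this class one molecule passes through the saddle point; each barrier is taken from the minimum at the reactant end of the path.

To reach a free energy of activation the electronic barrier is corrected for zero-point energy, for thermal enthalpy and, through minus the temperature times its change, for entropy.

The electronic barrier of this step, 58.1 kcal/mol, becomes 54.0 kcal/mol in free energy: the correction amounts to -4.1 kcal/mol.

In the 44 steps counted for this class the median correction is -4.2 kcal/mol, four in five from -5.0 kcal/mol to -2.7 kcal/mol; this step's correction lies inside that range.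

To estimate a further step of this class, take 4.2 kcal/mol off its electronic barrier and expect to be within 1.5 kcal/mol, as for at least four in five counted steps.

Tried on this step: 58.1 kcal/mol with 4.2 kcal/mol taken off comes to 53.9 kcal/mol; the calculation gives 54.0 kcal/mol: 0.1 kcal/mol off, inside the margin.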